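`Fc1ccc([C:4]#[N+:7][O-:3])cc1.CS[C:5]#[CH:8]>>CS[c:5]1[c:4](-c2ccc(F)cc2)[n:7][o:3][cH:8]1`

`Fc1ccc([C:4]#[N+:7][O-:3])cc1.FC(F)(F)[C:5]#[CH:8]>>Fc1ccc(-[c:4]2[n:7][o:3][cH:8][c:5]2C(F)(F)F)cc1`

The pair shown is made of two reactions of a single class: each time, from left to right as drawn, a 1,3-dipolar cycloaddition of a nitrile oxide to an alkyne.

The one change between the two structures lies on the alkyne: the methylthio member has a methylthio group on C5, bound through sulfur, and the trifluoromethyl member has a trifluoromethyl group on that atom, bound through its carbon. On the left-hand side of each reaction stand two separate molecules: the alkyne, whose C8 end carries a hydrogen, and the same nitrile oxide, with its para-fluorophenyl group on C4. The nitrile oxide is drawn as the chain C4, N7, O3, with a positive charge on N7 and a negative charge on O3. On the right-hand side stands one uncharged molecule, an isoxazole, whose ring of five atoms runs O3, N7, C4, C5, C8. In both members the right-hand side has two bonds that the left-hand side has not: C4-C5 forms between the carbon of the nitrile oxide and the substituted alkyne carbon, and O3-C8 forms and closes the ring. As drawn, no pair of atoms bonded on the left-hand side is parted on the right-hand side. C4-N7 and C5-C8 are each drawn triple on the left-hand side and stand as ring bonds on the right-hand side. The changed group sits directly on C5 on both sides, on an atom whose bonds change: in the alkyne, C5 is the triple-bonded carbon that bears it, and in the product ring, C5 stands between C4 and C8.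

Only the level changes; the reaction energies stay electronic and in the gas phase; both reaction energies are defined alike: the difference between the separate, relaxed molecules of the two sides, with the left-hand side subtracted; reactants and products keep the structures optimised at B3LYP-D3(BJ)/def2-SVP, at whichever level their energy is computed; a difference of 1.0 kcal/mol or less is too close to call; above that, the lower reaction energy is the more negative or less positive one.

At B3LYP-D3(BJ)/def2-SVP the methylthio member shows a reaction energy of -80.4 kcal/mol, the trifluoromethyl member one of -86.0 kcal/mol: a difference of 5.6 kcal/mol, and the trifluoromethyl member lies lower.

For the reaction energy at ωB97M-V/def2-TZVP the calculation returns -83.3 kcal/mol for the methylthio member and -88.9 kcal/mol for the trifluoromethyl member; the two differ by 5.6 kcal/mol, with the trifluoromethyl member the lower.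

The trifluoromethyl member's reaction energy less the methylthio member's equals the energy of an exchange on paper, in which the trifluoromethyl member's reaction runs forwards and the methylthio member's backwards.

Putting ωB97M-V/def2-TZVP in place of B3LYP-D3(BJ)/def2-SVP shifts the methylthio member's reaction energy by -2.9 kcal/mol and the trifluoromethyl member's by -2.9 kcal/mol: the difference stays at -5.6 kcal/mol, the same to the tenth.

The count for this class covers 245 pairs built from 172 reactions: one reaction energy shifts by 3.2 kcal/mol and a pair's difference by 0.5 kcal/mol (median sizes); in eight pairs out of ten the difference changes by 1.1 kcal/mol at most; for the 156 pairs that can be ranked at B3LYP-D3(BJ)/def2-SVP, the ranking at ωB97M-V/def2-TZVP is the same in 135, reversed in none and too close to call in 21; this pair is one of the pairs counted for the class.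

If a further pair from the class is to be judged, take the difference at ωB97M-V/def2-TZVP to be its value at B3LYP-D3(BJ)/def2-SVP: within 1.1 kcal/mol of that value eight times out of ten; in 135 of the 156 ranked pairs the lower member stays the same; for a single reaction energy the median shift is 3.2 kcal/mol: at least twice a difference's 0.5 kcal/mol; agreement between the two settings is counted; the accuracy of either level is a separate matter.

The rule holds exactly here: the difference is the same to the tenth at both settings; the trifluoromethyl member stays the lower member, at B3LYP-D3(BJ)/def2-SVP and at ωB97M-V/def2-TZVP.

How often such an estimate holds was counted on some computed cases of the class; for further cases it may hold less often.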